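The bonds to be made and broken are those between the labelled atoms of the reaction as drawn: `O=[C:3]([N:7]=[N+:4]=[N-:9])[CH2:1]Oc1ccccc1>>[N:9]#[N:4].O=[C:3]=[N:7][CH2:1]Oc1ccccc1`. As drawn, from left to right, this step is a Curtius rearrangement. C1-N7 is the one bond to be made; C1-C3 and N7-N4 are the two to be broken.

The reactant, `[N-:9]=[N+:4]=[N:7][C:3](=O)[CH2:1]Oc1ccccc1`, is a single neutral molecule, phenoxyacetyl azide. Its benzene ring has six carbon atoms and carries an ether oxygen as its one substituent. That oxygen is joined to C1, a methylene carbon with two hydrogens, and C1 is joined in turn to C3. C3 is the carbonyl carbon: it bears a double bond to oxygen, a single bond to C1 and a single bond to N7. N7 opens the azide chain, an unbranched run of three nitrogens, N7, N4 and N9, drawn with a double bond between each neighbouring pair, a formal positive charge on N4 and a formal negative charge on N9.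

Two molecules stand on the right of the arrow. One, `[N:9]#[N:4]`, is dinitrogen, made of N4 and N9, and N4-N9 is now a triple bond. The other, `O=[C:3]=[N:7][CH2:1]Oc1ccccc1`, is phenoxymethyl isocyanate. New in it is the C1-N7 bond, and C3-N7 rises to a double bond: N7 now bears C1 and C3, while C3 bears two double bonds, one to oxygen and one to N7. The phenoxy group stays on C1, and the benzene ring stands outside the bonds that change.

Electronic energies in the gas phase, barriers from the reactant at its lowest located minimum; both levels on geometries from B3LYP-D3(BJ)/def2-SVP. From B3LYP-D3(BJ)/def2-SVP to B3LYP-D3(BJ)/def2-TZVP this step's barrier goes from 36.0 kcal/mol to 30.6 kcal/mol: by -5.4 kcal/mol. Among the 203 steps of its class computed alike the median move is -5.7 kcal/mol; between -6.8 kcal/mol and -5.2 kcal/mol lie eight of ten: this step lies inside that span. A next step of this class computed alike: its barrier at B3LYP-D3(BJ)/def2-SVP plus the class's median, give or take 1.1 kcal/mol, is what to expect at B3LYP-D3(BJ)/def2-TZVP: it held in eight of ten or more of these steps. Held against this step: the sum, 30.3 kcal/mol, lies 0.3 kcal/mol from the barrier at B3LYP-D3(BJ)/def2-TZVP, 30.6 kcal/mol: inside the allowance.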